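What could the forecaster see, and what not? It saw the two drawn structures, `[H]/N=[C:5](\[N:3]=[C:1](/C)N)[CH2:4]N` and `C[C@@:1](N)([N:3]=[C:5]=N)[CH2:4]N`, the list of bonds that change, and the method to be used. It saw no energy, no length, no bond order. The drawings say this much to anyone. The aminomethyl carbon C4 is attached to C5 in the reactant and to C1 in the product. N3 joins C1 and C5 on both sides of the arrow. C4-C5 breaks and C4-C1 forms. The reacting atoms C4, C5, N3 and C1 make up a ring of four atoms at the transition state.

How did the reasoning go from there? The forecaster reasoned that nothing in the structures would ease the passage of a saturated carbon from one end of the bridge to the other. It reasoned, mistakenly, that the amino group on the migrating carbon could give only weak support to any partial positive or radical character, when in fact such a group strongly stabilises both. The forecaster concluded that the barrier should be set by a carbon bridging C1 and C5 at once in a four-membered arrangement. The forecaster judged the reaction to be roughly thermoneutral or mildly endothermic, and it inferred that the transition state should be central. Both partial bonds were expected to be stretched to comparable distances.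

What has to be known at the start is where C4 stands at the saddle point. The breaking bond begins as C4-C5 measuring 1.53 Å at the reactant end of the path, and the optimised saddle point has C4-C5 measuring 2.13 Å at the transition state. On this distance, the forecast of 2.10 Å for C4-C5 came out 0.03 Å too short, which counts as a hit. The other contact of the migrating carbon is C4-C1 measuring 2.22 Å, on its way to C4-C1 measuring 1.55 Å at the product end of the path. The blind forecast of 2.15 Å for C4-C1 at the transition state came out 0.07 Å too short, which counts as a hit.

Is this really a saddle point for the migration? The frequency analysis shows a single imaginary frequency of 733i cm-1, and C4-C5 makes up 67% of the stretching of the two forming and breaking bonds in the imaginary mode.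

How far have the bonds changed there? A convention is needed to answer: the charges are IAO charges and the bond orders are of Wiberg's kind, in the IAO basis, at B3LYP-D3(BJ)/def2-SVP. By that count, C4-C5 has covered 62% of the way to its product bond order at the transition state, while C4-C1 has covered 31% of the way to its product bond order. Over both bonds, on average the two forming and breaking bonds stand at 47% of their change in bond order. As to the place of the saddle point along the change, the blind forecast that the transition state would be central holds: this is a central transition state.

What does the passage cost? The convention comes in here: energies are given in electronic energy at ωB97M-V/def2-TZVP//B3LYP-D3(BJ)/def2-SVP in the gas phase, unless something else is named, and a barrier is counted from the minimum at the reactant end of the path. The end points are separated by a reaction energy of 11.9 kcal/mol in electronic energy between the minima at the two ends of the path at ωB97M-V/def2-TZVP//B3LYP-D3(BJ)/def2-SVP in the gas phase. The climb to the four-atom ring comes out as an 82.0 kcal/mol barrier in electronic energy above the minimum at the reactant end of the path at ωB97M-V/def2-TZVP//B3LYP-D3(BJ)/def2-SVP in the gas phase. Against that number, the blind forecast of 52.0 kcal/mol for the barrier in electronic energy above the minimum at the reactant end of the path at ωB97M-V/def2-TZVP//B3LYP-D3(BJ)/def2-SVP in the gas phase came out 30.0 kcal/mol too low.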